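Which bonds form and which break in each of the two reactions we have on the board? We write the first reaction as `C[CH:9]=O.N/[N:1]=[CH:8]\N>>C[C:9](=O)[C@@H:8](N)[NH:1]N` and the second reaction as `[H]/N=[C:4](/C)[NH2:5].N/[CH:2]=[CH:6]/O>>[H]/N=[C:4](/C)[CH:6](O)[CH:2](N)[NH2:5]`.

We take the first reaction on its own and read the arrow from left to right. C9-C8 forms and H9-N1 forms, while C9-H9 breaks. C8-N1 drops to a single bond. That makes two bonds that form and one that breaks, all in one step.

Now for the molecules behind those labels. The molecule on the left of the plus sign has a methyl group on a carbonyl carbon, C9, and that carbon carries one hydrogen, H9. The other molecule has a carbon-nitrogen double bond between N1 and C8. N1 bears an amino group, and C8 bears an amino group and a hydrogen of its own. The remaining hydrogens sit on the methyl group and on the amino groups. On the right of the arrow the methyl group and the carbonyl oxygen are still on C9, and the neighbour that has taken the place of H9 is C8. The former H9 now sits on N1, along with the amino group that N1 had from the start. C8 keeps its amino group and its hydrogen, and its link to N1 is a single bond. What stands at the end that was absent at the start is a carbon-carbon link from the carbonyl carbon to a carbon bearing two nitrogens. C8 now carries four different groups, and the drawing fixes its configuration. At the transition state of this reaction the reacting atoms form a ring of four atoms: C9, C8, N1 and H9.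

The second reaction we read in the same manner, with other atoms. C4-C6 forms and N5-C2 forms, while C4-N5 breaks. C6-C2 drops to a single bond. Again two bonds form and one breaks.

The molecule on the left has a central carbon, C4, bearing a methyl group, an imine nitrogen with its hydrogen, and the amino nitrogen N5. The other molecule has a carbon-carbon double bond between C2 and C6. C2 bears an amino group and a hydrogen, and C6 bears a hydroxy group and a hydrogen. On the right of the arrow C4 still has its methyl group and its imine nitrogen, and its third neighbour is now C6 in the place of N5. N5 has ended up on C2, which now carries two amino groups. C6 keeps its hydroxy group and its hydrogen, and it carries four different groups as well, with no configuration given in the drawing. At the transition state of this reaction the reacting atoms form a ring of four atoms: C4, C6, C2 and N5.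

Now we look at the two drawings side by side. In each, a double bond takes up a carbon at one of its ends and, at its other end, the atom that this carbon gave up. In the first reaction that atom is a hydrogen; in the second reaction it is an amino nitrogen that brings its hydrogens along. The double bond that opens joins carbon to nitrogen in the first reaction and carbon to carbon in the second reaction. The carbon that gives up its atom belongs to a carbonyl group in the first reaction and carries an imine nitrogen in the second reaction.

Looking at who takes part in the changing bonds, we note that in the first reaction a hydrogen is among the atoms whose bonds form or break, in the second reaction none is; both start from two molecules and end as one; the two are paired because their electronic barriers lie within 5.0 kcal/mol, their heavy atoms within three, they share no molecule and are not of one class.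

Both drawings carry a methyl group, and it comes through each arrow unchanged.

All barriers here stand at ωB97M-V/def2-TZVP on geometries from B3LYP-D3(BJ)/def2-SVP in the gas phase; each barrier is counted from the separated molecules. A frequency calculation at B3LYP-D3(BJ)/def2-SVP gives the zero-point and thermal terms; the temperature is 298.15 K.

The barrier of the first reaction, kind by kind, in kcal/mol: 53.6 (electronic energy), 53.9 (with zero-point energy), 52.5 (enthalpy), 66.6 (free energy, harmonic, 1 atm), 64.9 (free energy, low modes after Grimme, 1 M). For the second reaction, in kcal/mol: 52.0 in electronic energy, 53.5 with zero-point energy, 52.1 as an enthalpy, 66.9 as a free energy (harmonic, 1 atm), 65.1 as a free energy (low modes after Grimme, 1 M).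

Moving the standard state from 1 atm to 1 M lowers both free-energy barriers by 1.9 kcal/mol at 298.15 K (RT ln 24.46): in each reaction two molecules become one saddle point. What is left of the last step once the standard state is set aside, about +0.3 in the first reaction and about +0.1 kcal/mol in the second, is the low modes' treatment after Grimme.

The first reaction's barrier is the higher by 1.6 kcal/mol in electronic energy; in free energy (low modes after Grimme, 1 M) no more than 1.0 kcal/mol lies between the two. Step by step, the first reaction's barrier less the second's changes by -1.2 with zero-point energy, by 0.0 on the way to enthalpy, by -0.7 on the way to free energy and by +0.1 kcal/mol in the last step: together -1.8 kcal/mol, from +1.6 kcal/mol in electronic energy to -0.2 kcal/mol in free energy (low modes after Grimme, 1 M); a plus raises the first reaction's barrier against the second's. Of the four steps zero-point energy moves the gap most; among pairs of this kind (a hydrogen at the changing bonds in one reaction alone; both from two molecules to one) chosen as this one is, computed alike, in which one step leads at all, it is that step in 57 of every 100. Zero-point energy shifts the first reaction's barrier by +0.3 and the second reaction's by +1.5 kcal/mol; the lower of the two steps is the first reaction's.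

On the board, C9-H9 sits on the carbonyl carbon of the left-hand molecule, joining that carbon to its hydrogen.

Before anything changes the first reaction has nine bonds to hydrogen as drawn, the second eleven. Above 2,500 cm-1 the first reaction has nine modes in the two separate molecules and eight at the saddle point, the second eleven and eleven; in both the first count equals the number of bonds to hydrogen atoms; the first reaction has one such mode fewer at its saddle point and one bond to hydrogen that breaks, C9-H9; the second reaction has none fewer and none that breaks. The first reaction's zero-point step has -4.7 from the modes above 2,500 cm-1 and +5.0 kcal/mol from all other modes together, the second's -0.8 and +2.3 kcal/mol: the part of the modes above 2,500 cm-1 is the lower in the first reaction. In the first reaction all other modes together give back about what the modes above 2,500 cm-1 take. In this pair, as in 67 of 100 of its kind, the lower zero-point step is that of the reaction with a hydrogen among the atoms whose bonds form or break; here every pair of the kind is counted, whichever step leads, and only the two zero-point steps are compared.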